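`C[O:5][C:2](=O)/[C:8](O)=[N:9]/O`

A: Begin with the ring in which the bonds change: at the saddle point the reacting atoms O5, C2, C8 and N9 form a ring of four atoms.

B: Draw the reactant for me.

A: It is `C[O:5][C:2](=O)/[C:8](O)=[N:9]/O`. C2 is the ester carbon, and it carries the methoxy oxygen O5. C2 is joined to C8, which bears a hydroxyl group and is doubly bonded to N9. N9 carries a hydroxyl group of its own.

B: And what has to happen?

A: The methoxy group moves from carbon to nitrogen. C2-O5 breaks. O5-N9 forms. In the drawing, C8-N9 drops to a single bond and C2-C8 rises to a double bond. The product is `C[O:5][N:9](O)[C:8](O)=[C:2]=O`, in which C2 keeps its carbonyl oxygen and is doubly bonded to C8 as well.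

B: So four bonds change, all within that ring, in the same step. How high is the climb to the saddle point, and where does the path end in energy?

A: One convention for the energies comes ahead of them: barriers are counted from the minimum at the reactant end of the path; unless something else is named they are given in electronic energy, in the gas phase, at B3LYP-D3(BJ)/def2-SVP. The saddle point and both minima were optimised at that level, and there the calculation gives a barrier of 89.9 kcal/mol in electronic energy above the minimum at the reactant end of the path at B3LYP-D3(BJ)/def2-SVP in the gas phase.

B: And the product end?

A: For that the calculation gives a reaction energy of 77.4 kcal/mol in electronic energy between the minima at the two ends of the path at B3LYP-D3(BJ)/def2-SVP in the gas phase.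

B: A barrier is always a barrier at some level. How much does this one move when only the level is changed and the structures are kept?

A: Take the functionals in turn, starting with the same functional and basis set minus the dispersion term. For this saddle point, going from B3LYP-D3(BJ)/def2-SVP to B3LYP/def2-SVP//B3LYP-D3(BJ)/def2-SVP, in electronic energy in the gas phase, moves the barrier, counted from the minimum at the reactant end of the path, by 0.4 kcal/mol, which counts as about the same.

B: What does the reaction energy come to there?

A: The calculation gives a reaction energy of 77.6 kcal/mol in electronic energy between the minima at the two ends of the path at B3LYP/def2-SVP//B3LYP-D3(BJ)/def2-SVP in the gas phase.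

B: Next functional, next basis set?

A: Here going from B3LYP-D3(BJ)/def2-SVP to M06-2X/def2-TZVP//B3LYP-D3(BJ)/def2-SVP, in electronic energy in the gas phase, raises the barrier, counted from the minimum at the reactant end of the path, by 8.4 kcal/mol. For the two ends of the path the calculation gives a reaction energy of 75.6 kcal/mol in electronic energy between the minima at the two ends of the path at M06-2X/def2-TZVP//B3LYP-D3(BJ)/def2-SVP in the gas phase.

B: And the third single point?

A: In that case going from B3LYP-D3(BJ)/def2-SVP to ωB97M-V/def2-TZVP//B3LYP-D3(BJ)/def2-SVP, in electronic energy in the gas phase, raises the barrier, counted from the minimum at the reactant end of the path, by 4.2 kcal/mol. Its value for the two ends is a reaction energy of 75.7 kcal/mol in electronic energy between the minima at the two ends of the path at ωB97M-V/def2-TZVP//B3LYP-D3(BJ)/def2-SVP in the gas phase.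

B: Put the four barriers side by side for me.

A: For this methoxy shift, with the saddle point and the minima on both sides kept as optimised at B3LYP-D3(BJ)/def2-SVP, the barrier in electronic energy above the minimum at the reactant end of the path in the gas phase comes to 90.2 kcal/mol at B3LYP/def2-SVP, 98.3 kcal/mol at M06-2X/def2-TZVP, 94.1 kcal/mol at ωB97M-V/def2-TZVP and 89.9 kcal/mol at B3LYP-D3(BJ)/def2-SVP.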